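Which bonds change in this step, and what barrier does the calculation find for it? The reactant `N[C:4](=O)[NH:7]C[CH:5]=[CH2:1]` is a urea with an allyl group on one nitrogen: C4 is the carbonyl carbon and bears an oxygen, an amino group and N7; N7 bears one hydrogen and a methylene group, and that methylene group links it to C5 of a terminal alkene, whose other end is the methylene carbon C1; the product is `N[C:4](=O)[CH2:1][CH:5]1C[NH:7]1`. Sorted by what happens to the bonds, this step stands with steps that start from one molecule, from two public data sets, recomputed alike, in which likewise a carbon-carbon bond forms, a carbon-nitrogen bond forms, a carbon-nitrogen bond breaks and a carbon-carbon double bond becomes a single bond. In the steps of one class the same bonds change and the same ones share an atom; the members have at most 10 non-hydrogen atoms. The new C4-C1 bond joins the carbonyl carbon to the terminal alkene carbon. The new N7-C5 bond joins the nitrogen to the inner alkene carbon, which bears one hydrogen and the methylene group next to N7. N7-C4 breaks, and the nitrogen parts from the carbonyl carbon. C5-C1 drops to a single bond. At the saddle point, C1, C4, N7 and C5 make up a ring of four atoms. The product holds a new three-membered ring, an aziridine built from N7, C5 and the methylene carbon between them. Outside that ring, C5 bears C1, now a methylene group that carries the carbonyl carbon C4 of a primary amide. Barriers from the minimum at the reactant end of the path, in electronic energy, in the gas phase, on geometries optimised at B3LYP-D3(BJ)/def2-SVP. The barrier of this step: 79.0 kcal/mol at B3LYP-D3(BJ)/def2-SVP; 78.5 kcal/mol at ωB97M-V/def2-TZVP; the move, -0.5 kcal/mol. Over 182 steps of the class, computed alike, that change has a median of -1.7 kcal/mol; its middle eight tenths run from -3.8 kcal/mol to +2.4 kcal/mol: this step lies inside that span. Here the allowance outweighs the class's median move, -1.7 kcal/mol; for a next step of this class computed alike, add the class's median to its barrier at B3LYP-D3(BJ)/def2-SVP and allow 4.1 kcal/mol either way for the barrier at ωB97M-V/def2-TZVP: the sum lay that near in eight of ten or more of the steps counted. For this step the sum of 79.0 kcal/mol and the median is 77.3 kcal/mol; the barrier at ωB97M-V/def2-TZVP is 78.5 kcal/mol, 1.2 kcal/mol away, within the allowance; without the median the distance is 0.5 kcal/mol; for this one step adding the median widens the miss. This step belongs to the 182 steps counted.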